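`O=[C:3]1[O:9][C@H:7]2[CH:6]=[CH:2][C@:10]1(C(F)(F)F)[C:1](C1CC1)=[CH:11]2>>O=[C:3]=[O:9].FC(F)(F)[c:10]1[cH:2][cH:6][cH:7][cH:11][c:1]1C1CC1`

`O=[C:3]1[O:9][C@@H:7]2[CH:6]=[CH:2][C@@:10]1(C(F)(F)F)[C:1](C(F)(F)F)=[CH:11]2>>O=[C:3]=[O:9].FC(F)(F)[c:10]1[cH:2][cH:6][cH:7][cH:11][c:1]1C(F)(F)F`

Read from left to right, both reactions drawn here are of one class: each is a retro-Diels-Alder loss of carbon dioxide from the bicyclic adduct of a 2-pyrone and an alkyne.

In the cyclopropyl member and the trifluoromethyl member alike, the starting molecule is a bicycle with two bridgehead carbons, C7 and C10, joined by three bridges of two atoms each. One bridge is the ester unit, with the ring oxygen O9 on C7 and the carbonyl carbon C3 on C10. The second bridge is the double bond C2-C6, with C6 on C7 and C2 on C10. The third is the double bond C1-C11, with C11 on C7 and C1 on C10. C7 carries a hydrogen, and C10 carries a trifluoromethyl group in both molecules. The two bonds that break are the same in both reactions: C10-C3 and C7-O9. No bond forms between atoms that start apart. The one change from member to member is the group on C1: a cyclopropyl ring in the cyclopropyl member, a trifluoromethyl group in the trifluoromethyl member. C1 is bonded directly to C10, an atom that loses a bond, and C1 itself keeps all its drawn connections. C3, O9 and the carbonyl oxygen leave as carbon dioxide. The six carbons C10, C2, C6, C7, C11 and C1 remain as a benzene ring, with a trifluoromethyl group on C10 and the member's own group on the neighbouring C1.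

All barriers here are electronic energies from one level, B3LYP-D3(BJ)/def2-SVP; both members' barriers are counted from the reactant at its lowest located minimum; no structure is optimised anew in the solvent model: the geometries are the gas-phase ones; which barrier is the lower is said only for gaps over 1.0 kcal/mol.

The cyclopropyl member's barrier stands at 14.2 kcal/mol and the trifluoromethyl member's at 15.0 kcal/mol in the gas phase; the gap, 0.8 kcal/mol, is too close to call.

In a conductor-like polarizable continuum model of acetonitrile, the cyclopropyl member has a barrier of 12.9 kcal/mol and the trifluoromethyl member one of 14.4 kcal/mol: the cyclopropyl member has the lower barrier, by 1.5 kcal/mol.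

Going from the gas phase to the conductor-like model of acetonitrile, the barrier of the cyclopropyl member moves by -1.3 kcal/mol, that of the trifluoromethyl member by -0.6 kcal/mol; with its sign, as the trifluoromethyl member's barrier less the cyclopropyl member's, the gap reads +0.8 kcal/mol and then +1.5 kcal/mol: a move of 0.7 kcal/mol.

For the 329 pairs counted in this class, which 247 reactions make up, a gap moves by 0.4 kcal/mol in the median where a barrier moves by 1.0 kcal/mol (sizes alone), and by 0.7 kcal/mol or less in eight pairs of ten; taken over the 129 pairs whose gap is called in the gas phase: the same order in the conductor-like model of acetonitrile in 109, the other order in none, too close to call in 20; this pair is among those counted.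

When a further pair of the class is taken up, what the gap is in the gas phase serves as the estimate in the conductor-like model of acetonitrile, and eight of ten stay within 0.7 kcal/mol of that; against a gap's 0.4 kcal/mol, a barrier's own median move is 1.0 kcal/mol: twice as much or more; what is counted is what the change of medium does to a pair's gap, not the error of the continuum model.

Worked on this pair: a move of 0.7 kcal/mol, within the allowance of 0.7 kcal/mol; too close to call in the gas phase, the pair's order is called in the conductor-like model of acetonitrile: the cyclopropyl member has the lower barrier.

How often such an estimate holds was counted on some computed cases of the class; for further cases it may hold less often.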